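How high is the barrier of this step, and how much does that number change when I change the level of theory?

Start with the bonds in `CCOC(=O)/[CH:3]=[CH:7]/[CH2:5][N+:9](C)(C)[O-:1]>>CCOC(=O)[C@H:3]([CH:7]=[CH2:5])[O:1][N:9](C)C`: C3-O1 forms and C5-N9 breaks. On the left side, N9 carries two methyl groups and the positive formal charge, and it is bonded to O1, which bears the negative one. N9 is also joined to C5, the methylene end of the three-carbon chain C3, C7, C5, and the ester group stands on C3 at the other end. On the right side, O1 is bonded to both C3 and N9, and both formal charges are gone. C3-C7 drops to a single bond and C7-C5 rises to a double bond. As drawn, from left to right, this step is a [2,3]-Meisenheimer rearrangement of an allylic amine oxide.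

Next, where do the geometries come from? The saddle point and the minima on both sides were optimised at B3LYP-D3(BJ)/def2-SVP in the gas phase. Every other level here is a single point on those geometries. The saddle point has the s-cis shape: the oxygen of the non-reacting carbonyl group on C3 is on the same side of its bond to C3 as the double bond C3-C7. Your question has two parts. What does each change of level do to the barrier? And how high is the barrier at each level?

Unless something else is named, barriers are counted from the reactant at its lowest located minimum and given in electronic energy, in the gas phase, at B3LYP-D3(BJ)/def2-SVP. Take the dispersion term to begin with: at B3LYP-D3(BJ)/def2-SVP, in electronic energy, the D3(BJ) dispersion term moves the barrier, counted from the reactant at its lowest located minimum, by 1.0 kcal/mol: the two values count as about the same. Moving on to the next level, in electronic energy in the gas phase, the change from B3LYP-D3(BJ)/def2-SVP to M06-2X/6-31G(d)//B3LYP-D3(BJ)/def2-SVP raises the barrier, counted from the reactant at its lowest located minimum, by 11.7 kcal/mol. And for the remaining level, in electronic energy in the gas phase, the change from B3LYP-D3(BJ)/def2-SVP to ωB97X-D/6-311+G(d,p)//B3LYP-D3(BJ)/def2-SVP raises the barrier, counted from the reactant at its lowest located minimum, by 10.4 kcal/mol.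

Those are the differences; the heights themselves come next, and on the geometries optimised at B3LYP-D3(BJ)/def2-SVP, the saddle point's and those of the minima on both sides, the barrier in electronic energy above the reactant at its lowest located minimum in the gas phase comes to 8.5 kcal/mol at B3LYP-D3(BJ)/def2-SVP, 9.5 kcal/mol at B3LYP/def2-SVP, 20.2 kcal/mol at M06-2X/6-31G(d) and 18.9 kcal/mol at ωB97X-D/6-311+G(d,p).

Now the reaction energies, in the same order of levels. For the two ends of the step, the calculation gives a reaction energy of -13.9 kcal/mol between the reactant and the product, each at its lowest located minimum, in electronic energy at B3LYP-D3(BJ)/def2-SVP in the gas phase. Next in line is a reaction energy of -15.1 kcal/mol between the reactant and the product, each at its lowest located minimum, in electronic energy at B3LYP/def2-SVP//B3LYP-D3(BJ)/def2-SVP in the gas phase. Then comes a reaction energy of -14.0 kcal/mol between the reactant and the product, each at its lowest located minimum, in electronic energy at M06-2X/6-31G(d)//B3LYP-D3(BJ)/def2-SVP in the gas phase. The remaining level brings a reaction energy of -9.5 kcal/mol between the reactant and the product, each at its lowest located minimum, in electronic energy at ωB97X-D/6-311+G(d,p)//B3LYP-D3(BJ)/def2-SVP in the gas phase.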